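`Clc1ccc(/[CH:1]=[S+:3]/[O-:9])cc1.FC(F)(F)[C:8]#[CH:4]>>FC(F)(F)[C:8]1=[CH:4][C@H:1](c2ccc(Cl)cc2)[S:3][O:9]1`

`Clc1ccc(/[CH:1]=[S+:3]/[O-:9])cc1.C1CC1[C:8]#[CH:4]>>Clc1ccc([C@H:1]2[S:3][O:9][C:8](C3CC3)=[CH:4]2)cc1`

The two reactions shown share their class: either one, taken from left to right as drawn, is a 1,3-dipolar cycloaddition of a sulfine (a thiocarbonyl oxide) to an alkyne.

Both the trifluoromethyl member and the cyclopropyl member start from the same sulfine. In it, C1 carries a hydrogen and a chlorophenyl ring and is double-bonded to S3, and S3 is bonded to O9, with a formal plus charge on S3 and a formal minus charge on O9. The partner on the left-hand side is a terminal alkyne: C8 triple-bonded to C4, with a hydrogen on C4. On the right-hand side of each reaction stands one neutral molecule, with a ring of five atoms running C1, S3, O9, C8, C4 and back to C1. The right-hand side has two bonds that the left-hand side lacks: C1-C4 forms, and O9-C8 forms. No link between two atoms is gone from the drawing. C1-S3 is double on the left and single on the right, and C4-C8 is triple on the left and double on the right. The one group changed is the one on C8: a trifluoromethyl group in the trifluoromethyl member, a cyclopropyl ring in the cyclopropyl member. On both sides it sits directly on C8, an atom whose bonds change: on the left C8 is an alkyne carbon, on the right it is the ring carbon bonded to O9.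

Lower means further towards the negative; at 1.0 kcal/mol or less apart, two reaction energies are too close to call; structures are not part of the comparison: reactants and products are those optimised at B3LYP-D3(BJ)/def2-SVP for both levels; gas phase and electronic energy are common to the four reaction energies; both reaction energies are defined alike: the difference between the separate, relaxed molecules of the two sides, with the left-hand side subtracted.

The trifluoromethyl member has a reaction energy of -65.6 kcal/mol at B3LYP-D3(BJ)/def2-SVP, the cyclopropyl member one of -62.4 kcal/mol: a difference of 3.2 kcal/mol, and the trifluoromethyl member lies lower.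

Taken at ωB97M-V/def2-TZVP, the reaction energy is -56.2 kcal/mol in the trifluoromethyl member's case and -53.6 kcal/mol in the cyclopropyl member's; the two differ by 2.6 kcal/mol, with the trifluoromethyl member the lower.

On paper, the cyclopropyl member's reaction forwards and the trifluoromethyl member's backwards add up to an exchange, whose energy is the cyclopropyl member's reaction energy less the trifluoromethyl member's.

The shifts from B3LYP-D3(BJ)/def2-SVP to ωB97M-V/def2-TZVP are +9.4 kcal/mol (the trifluoromethyl member) and +8.8 kcal/mol (the cyclopropyl member); the difference reads +3.2 kcal/mol at B3LYP-D3(BJ)/def2-SVP and +2.6 kcal/mol at ωB97M-V/def2-TZVP and so changes by 0.6 kcal/mol.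

In this class, where 566 pairs of 461 reactions are counted, by size, reaction energies shift by 11.6 kcal/mol in the median and differences change by 0.6 kcal/mol; eight in ten differences change by no more than 1.8 kcal/mol; a lower member is named at B3LYP-D3(BJ)/def2-SVP in 435 pairs; at ωB97M-V/def2-TZVP that member stays lower in 374, gives way in none, and the call is too close in 61; this pair was itself counted.

Given a further pair from this class, no correction is applied: the difference at B3LYP-D3(BJ)/def2-SVP is taken over at ωB97M-V/def2-TZVP, and eight times out of ten that misses by 1.8 kcal/mol or less; the lower member stays the lower in 374 of 435 pairs that can be ranked; the 0.6 kcal/mol of a difference compares with 11.6 kcal/mol for a reaction energy on its own: at least double; the counts compare one setting with the other and give no verdict on either level.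

This pair: a change of 0.6 kcal/mol in the difference, within the 1.8 kcal/mol that covers eight pairs in ten; the ranking is the same both times: the trifluoromethyl member lies lower at B3LYP-D3(BJ)/def2-SVP and at ωB97M-V/def2-TZVP.

How often such an estimate holds was counted on some computed cases of the class; for further cases it may hold less often.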